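`Clc1ccccc1[C:3]([O:7][CH2:2][C:8]#[CH:4])=[CH2:1]`

C1-C4 has to be made and O7-C2 has to be broken in the reaction `Clc1ccccc1[C:3]([O:7][CH2:2][C:8]#[CH:4])=[CH2:1]>>Clc1ccccc1[C:3](=[O:7])[CH2:1][CH:4]=[C:8]=[CH2:2]`.

The step drawn here, read from left to right, is a propargyl Claisen-type [3,3]-sigmatropic rearrangement to an allene.

What is the starting molecule? It is the ether `[CH:4]#[C:8][CH2:2][O:7][C:3](=[CH2:1])c1ccccc1Cl`. O7 links two carbon fragments. On one side stands C3, which carries the aryl ring and is doubly bonded to the methylene end C1. On the other side stands the methylene carbon C2, which is joined to C8, and C8 is triply bonded to C4, the alkyne end.

What comes out? The product is the ketone `[CH2:2]=[C:8]=[CH:4][CH2:1][C:3](=[O:7])c1ccccc1Cl`, which carries an allene at the end of its chain. C3 now holds O7 as the carbonyl oxygen and keeps its aryl ring. C1 has become a methylene link between C3 and C4. The three carbons C4, C8 and C2 make up the allene, with C2 as its methylene end. Reactant and product are isomers.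

What happens to the bonds that stay? C3-O7 rises to a double bond, and C1-C3 drops to a single bond. C2-C8 rises to a double bond, and C8-C4 drops to a double bond.

Which atoms take part? The chain runs from C1 through C3, O7, C2 and C8 to C4, and the new bond C1-C4 joins its two ends. At the saddle point the reacting atoms form a ring of six atoms.

What do these atoms bear? C3 is the one reacting atom with a substituent other than hydrogen, the aryl ring. That aryl group is a benzene ring with a chlorine atom on the carbon next to the one bonded to C3. The chlorine stands on no reacting atom. C1 and C2 each bear two hydrogens, C4 bears one, and C8 and O7 bear none. No hydrogen moves in this step: each of these carbons keeps the hydrogens it has in the reactant.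

Energies are electronic, at B3LYP-D3(BJ)/def2-SVP in the gas phase, counted from the minimum at the reactant end of the path; how far a bond has come means the share made of its change in Wiberg bond order between the path's two ends. This step's barrier is 23.0 kcal/mol and its reaction energy -28.3 kcal/mol. The saddle point in numbers: C1-C4 2.09 Å (bond order 0.40) and O7-C2 1.70 Å (bond order 0.61). There the two forming and breaking bonds have come 38% of their way on the mean; in its class, 190 steps computed alike, the median is 38% and eight of ten lie between 35% and 41%: this step lies inside that span. Halved at the median of their reaction energies, -24.2 kcal/mol, these steps show a median of 37% at the saddle points of the more downhill half and of 40% in the other half: in this class the bonds have come less far at the saddle points of the more downhill steps; this step is of the more downhill half. Over 154 classes computed alike the classes' saddle points lie at a median of 26% in the most downhill third of the classes, by their median reaction energies (-108.0 kcal/mol to -35.0 kcal/mol), of 39% in the middle third and of 51% in the third at the uphill end (-10.0 kcal/mol to +38.3 kcal/mol); this step's class, at -24.2 kcal/mol, stands in the middle third; for related steps textbooks know this direction, the more downhill the earlier the saddle point, as the Hammond postulate. Within 3 points of the median of this step's class: there lie eight of ten or more of its steps, and so much a next step of the class has to allow for; less far the more downhill that next step is.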